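The forecaster thought the whole difficulty of `C[C:6]1=[CH:7][CH2:8][C:9](c2ccoc2)=[CH:10][CH2:1]1>>C[c:6]1[cH:7][cH:8][c:9](-c2ccoc2)[cH:10][cH:1]1.[H][H]` lay in two carbon-hydrogen bonds.

What do the structures show? C1 and C8 are the two saturated carbons of the six-membered ring, and they stand opposite each other. C1 bears H1 and C8 bears H8. The methyl group sits on C6 and the furyl group on C9. As drawn, H8-C8 and C1-H1 break and H8-H1 forms. As drawn, from left to right, this step is a loss of dihydrogen from a cyclohexa-1,4-diene to an arene.

What should the step cost? The forecaster reasoned that both carbon-hydrogen bonds would have to be largely broken before the new bond and the stabilization of the new ring would be realized. It reasoned that this would make the step intrinsically hard. The forecaster argued that the methyl group and the furyl group would stabilize the reactant and the forming ring alike. It concluded that their net effect on the barrier would be small. The forecaster reasoned from this to one figure for the free-energy barrier.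

How should the transition state look? The carbon-hydrogen bonds should be stretched well beyond a normal bond and should stay far from broken. The forecaster expected the forming hydrogen-hydrogen distance to be noticeably longer than in the product molecule. The forecaster reasoned that bond breaking and bond making would stand at about the same stage. It judged that the transition state would be central despite the strong driving force.

How high is the climb? The setting, unless another is named: free energy (harmonic, 1 M), ωB97X-D/def2-SVP//B3LYP-D3(BJ)/def2-SVP, the gas phase, with a barrier measured from the minimum at the reactant end of the path. The step as a whole comes out with a reaction energy that comes to -5.6 kcal/mol between the minima at the two ends of the path, in free energy (harmonic, 1 M) at ωB97X-D/def2-SVP//B3LYP-D3(BJ)/def2-SVP in the gas phase. The way up to the transition state has a barrier that comes to 48.1 kcal/mol above the minimum at the reactant end of the path, in free energy (harmonic, 1 M) at ωB97X-D/def2-SVP//B3LYP-D3(BJ)/def2-SVP in the gas phase. The blind forecast of 45.0 kcal/mol for the barrier in free energy (harmonic, 1 M) above the minimum at the reactant end of the path at ωB97X-D/def2-SVP//B3LYP-D3(BJ)/def2-SVP in the gas phase proved 3.1 kcal/mol too low.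

How far have the hydrogens moved from their carbons? At C8 the calculation has H8-C8 at 1.11 Å at the reactant end of the path and H8-C8 at 1.50 Å at the transition state. The forecast of 1.45 Å for H8-C8 proved 0.05 Å too short, which counts as a hit. On the opposite side of the ring, the optimised structures have C1-H1 at 1.11 Å at the reactant end of the path and C1-H1 at 1.51 Å at the transition state.

And the distance between the two hydrogens? The path ends with H8-H1 at 0.76 Å at the product end of the path and passes through H8-H1 at 1.03 Å at the transition state. The forecast of 1.05 Å for H8-H1 proved 0.02 Å too long, which counts as a hit.

What bonding do the three reacting bonds keep at the top of the climb? The bond orders are of Wiberg's kind, in the IAO basis and the charges are IAO charges, at B3LYP-D3(BJ)/def2-SVP. The computed structure has an H8-H1 bond order of 0.43 at the transition state, an H8-C8 bond order of 0.46 and a C1-H1 bond order of 0.45.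

What has happened in the ring meanwhile? The ring bonds at C8 carry a C8-C7 bond order of 1.20 and a C8-C9 bond order of 1.16. Those at C1 carry a C6-C1 bond order of 1.17 and a C1-C10 bond order of 1.21. The two bonds drawn double in the reactant stand with a C7-C6 bond order of 1.66 and a C10-C9 bond order of 1.61.

What do the reacting atoms carry? The hydrogen on C8 appears as H8 with a charge of 0.13 e at the reactant end of the path and H8 with a charge of 0.03 e at the transition state. Its partner on C1 appears as H1 with a charge of 0.13 e at the reactant end of the path and H1 with a charge of 0.03 e at the transition state. The carbons give C8 with a charge of -0.25 e at the reactant end of the path and C8 with a charge of -0.15 e at the transition state, and on the other side C1 with a charge of -0.24 e at the reactant end of the path and C1 with a charge of -0.16 e at the transition state.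

Which motion carries the molecule across the top? The transition state has a single imaginary frequency of 1445i cm-1. H8-H1 makes up 47% of the stretching of the three forming and breaking bonds in the imaginary mode; H8-C8 makes up 27% of the stretching of the three forming and breaking bonds in the imaginary mode; C1-H1 makes up 26% of the stretching of the three forming and breaking bonds in the imaginary mode. Along the path the bonds change in one stage, and along the path C1-H1 and H8-C8 change together.

Where on the path does the transition state stand? H8-H1 has covered 43% of the way to its product bond order at the transition state; H8-C8 has covered 50% of the way to its product bond order; C1-H1 has covered 51% of the way to its product bond order. C1-H1 and H8-C8 are about equally far along at the transition state. On average the three forming and breaking bonds stand at 48% of their change in bond order at the transition state. The blind forecast that the transition state would be central holds: the transition state is central.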